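Notes to self on this radical closure, working from the drawing: `c1(N2C(c3ccccc3C2=O)=O)cc(c([c:2]c1F)N(C(=O)c1occc1C)C[CH:6]=[CH2:5])F>>Fc1c2[c:2](c(c(c1)N1C(c3c(C1=O)cccc3)=O)F)[CH2:5][CH:6]CN2C(=O)c1occc1C`. Left side: C2 is the radical carbon of the aryl ring. One neighbour of C2 bears fluorine, and the other is the ring carbon bonded to the amide nitrogen. A second fluorine and the phthalimide group sit elsewhere on that ring. The amide nitrogen also carries a carbonyl group attached to a methylfuran ring, plus the allyl group, with C6 as its inner alkene carbon and C5 as its terminal one. C2 and C5 are linked through the amide nitrogen, so a bond between them closes a ring. As drawn, the step is an attack of an aryl radical on an allyl group that closes a six-membered ring.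

What changes as drawn: C5-C2 forms and C5-C6 falls to a single bond. No bond breaks as drawn, and in the product the radical centre is C6. Questions for the saddle point: how far apart are C5 and C2, and how long is C5-C6? Then, how high does the barrier lie, and where does the product stand in energy?

The allyl double bond appears as C5-C6 at 1.32 Å in the path's first minimum. For the saddle point, the computation gives a C5-C2 length of 2.40 Å in the transition state and C5-C6 at 1.34 Å at the saddle. The new ring carries C5-C2 of length 1.51 Å at the path's end and C5-C6 at 1.49 Å at the end of the path.

Now the energies: values are gas-phase electronic energy, measured from the starting minimum. Behind both geometries and energies stands OrbMol v2, a neural network potential. The climb to that saddle point comes out as a barrier of 1.5 kcal/mol. The balance of the step is a reaction energy of -43.0 kcal/mol, between the two end minima. A single starting conformer stands behind the barrier. The potential approximates ωB97M-V in def2-TZVPD.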